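Start with the drawing: `CC(=O)[CH:3]=[N+:2]=[N-:5].CC(=O)OC[C:9]#[C:7]C>>CC(=O)OC[C:9]1=[C:7](C)[N:5]=[N:2][C@@H:3]1C(C)=O`. On the left, C3 carries one hydrogen and an acetyl group, and it is tied to the nitrogen pair: N2 in the middle with the formal plus charge, N5 at the end with the formal minus charge. On the alkyne, C7 carries a methyl group and C9 carries a methylene group that bears an acetate. Neither end of the triple bond has a hydrogen on it. As drawn, from left to right, this step is a 1,3-dipolar cycloaddition of a diazo compound to an alkyne.

Two new bonds have to form, C3-C9 and N5-C7. C3-N2 drops to a single bond, and C9-C7, a triple bond on the left, is a double bond on the right. The product has a ring of five atoms, made up of C3, N2, N5, C7 and C9, and C3 has four different groups on it.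

For this step the saddle point and the minima on both sides were optimised at B3LYP-D3(BJ)/def2-SVP in the gas phase, and every other level here is a single point on those geometries. At the saddle point the reacting atoms form a ring of five atoms, and the carbonyl group on C3 is s-trans, with its oxygen on the side of its bond to C3 away from the double bond C3-N2. A chemist handed a barrier for this step wants to know what level stands behind it. How high is the barrier at the geometry's own level? What does each of the other levels do to that number? And what reaction energy does each level give? Here the level is B3LYP-D3(BJ)/def2-SVP in the gas phase, energies are told in electronic energy and a barrier is measured from the separated molecules, save where something else is named.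

The shifts come first, level by level. Two of the other levels have names that open like the name of the geometry's own level, and they make the opening pair. In the calculation, with B3LYP-D3(BJ)/def2-SVP as the reference, B3LYP/6-31G(d)//B3LYP-D3(BJ)/def2-SVP gives a barrier, counted from the separated molecules, that is 8.3 kcal/mol higher, in electronic energy in the gas phase. For the second of the pair, with B3LYP-D3(BJ)/def2-SVP as the reference, B3LYP-D3(BJ)/def2-TZVP//B3LYP-D3(BJ)/def2-SVP gives a barrier, counted from the separated molecules, that is 4.4 kcal/mol higher, in electronic energy in the gas phase. The next name keeps that basis set and carries another functional. Here with B3LYP-D3(BJ)/def2-SVP as the reference, PBE0-D3(BJ)/def2-TZVP//B3LYP-D3(BJ)/def2-SVP gives a barrier, counted from the separated molecules, that is 3.5 kcal/mol higher, in electronic energy in the gas phase. The remaining two levels share one basis set between them and carry two further functionals. For the one, with B3LYP-D3(BJ)/def2-SVP as the reference, M06-2X/6-311+G(d,p)//B3LYP-D3(BJ)/def2-SVP gives a barrier, counted from the separated molecules, that is 4.6 kcal/mol higher, in electronic energy in the gas phase. For the other, with B3LYP-D3(BJ)/def2-SVP as the reference, ωB97X-D/6-311+G(d,p)//B3LYP-D3(BJ)/def2-SVP gives a barrier, counted from the separated molecules, that is 5.6 kcal/mol higher, in electronic energy in the gas phase.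

Now the barriers themselves, in the same order, with the geometry's own level at the head. The calculation gives a 12.6 kcal/mol barrier in electronic energy above the separated molecules at B3LYP-D3(BJ)/def2-SVP in the gas phase. The first level of the opening pair gives a 20.9 kcal/mol barrier in electronic energy above the separated molecules at B3LYP/6-31G(d)//B3LYP-D3(BJ)/def2-SVP in the gas phase. Its partner gives a 17.0 kcal/mol barrier in electronic energy above the separated molecules at B3LYP-D3(BJ)/def2-TZVP//B3LYP-D3(BJ)/def2-SVP in the gas phase. The next level in line gives a 16.1 kcal/mol barrier in electronic energy above the separated molecules at PBE0-D3(BJ)/def2-TZVP//B3LYP-D3(BJ)/def2-SVP in the gas phase. From the pair with the shared basis set, one level gives a 17.2 kcal/mol barrier in electronic energy above the separated molecules at M06-2X/6-311+G(d,p)//B3LYP-D3(BJ)/def2-SVP in the gas phase. The other gives an 18.2 kcal/mol barrier in electronic energy above the separated molecules at ωB97X-D/6-311+G(d,p)//B3LYP-D3(BJ)/def2-SVP in the gas phase.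

That leaves the whole step, from the diazo compound and the alkyne to the ring, taken in the same order. The geometry's own level delivers a reaction energy that comes to -50.2 kcal/mol in electronic energy between the separate, relaxed molecules of the two sides at B3LYP-D3(BJ)/def2-SVP in the gas phase. The first level of the opening pair delivers a reaction energy that comes to -42.3 kcal/mol in electronic energy between the separate, relaxed molecules of the two sides at B3LYP/6-31G(d)//B3LYP-D3(BJ)/def2-SVP in the gas phase. Its partner delivers a reaction energy that comes to -42.5 kcal/mol in electronic energy between the separate, relaxed molecules of the two sides at B3LYP-D3(BJ)/def2-TZVP//B3LYP-D3(BJ)/def2-SVP in the gas phase. Next in line stands a reaction energy that comes to -52.3 kcal/mol in electronic energy between the separate, relaxed molecules of the two sides at PBE0-D3(BJ)/def2-TZVP//B3LYP-D3(BJ)/def2-SVP in the gas phase. The pair with the shared basis set starts with a reaction energy that comes to -49.7 kcal/mol in electronic energy between the separate, relaxed molecules of the two sides at M06-2X/6-311+G(d,p)//B3LYP-D3(BJ)/def2-SVP in the gas phase. Its second member delivers a reaction energy that comes to -52.0 kcal/mol in electronic energy between the separate, relaxed molecules of the two sides at ωB97X-D/6-311+G(d,p)//B3LYP-D3(BJ)/def2-SVP in the gas phase.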